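Note to self, reaction as drawn: `C/C(C(F)F)=[C:4]1/[CH2:9][C:3](=O)[O:7]1>>CC(C(F)F)=[C:4]=[O:7].O=[C:3]=[CH2:9]`. C4 bears the exocyclic double bond, and the outer carbon of that double bond carries a methyl group and a difluoromethyl group. Both fluorines sit on that one carbon, two bonds away from C4. Inside the ring, C4 is bonded to C9 and O7. C9 is a plain methylene with no substituent, sitting between C4 and C3. C3 is the carbonyl carbon of the ester, and it closes the ring through O7. The reactant is a cyclic ester with a four-membered ring, made of three carbons and one oxygen.

One molecule goes in and two ketenes come out. C9-C4 breaks and C3-O7 breaks, which opens the ring into two fragments. C9-C3 rises to a double bond, giving the parent ketene, where C3 now bears two double bonds, one to its carbonyl oxygen and one to the methylene C9. O7-C4 rises to a double bond, giving the substituted ketene, where C4 now bears O7 as its carbonyl oxygen.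

As drawn, this reaction is a [2+2] cycloreversion of a 4-alkylidene beta-lactone to two ketenes; a card (the numbers of one class's reactions, counted together) of that class is counted over 54 such reactions that we have computed ourselves; without exception they start from a beta-lactone with no group at position 3 and an exocyclic double bond at position 4 whose outer carbon bears either one group or methyl and a second group, a 4-isopropylidene beta-lactone with one group at position 3, or a 4-methylene beta-lactone with methyl and a second group at position 3. All energies here are electronic, at ωB97M-V/def2-TZVP//B3LYP-D3(BJ)/def2-SVP in the gas phase, and a barrier is measured from the minimum at the reactant end of the path. 49.7 kcal/mol is the card's median barrier, and 45.1 kcal/mol to 54.1 kcal/mol holds eight of ten of its barriers. The card checks itself: one member is left out and estimated by the median of the rest, and so each in turn; the mean miss is 2.6 kcal/mol, and 52% of the members are met within two kcal/mol. This reaction's own estimate, made without it, is 49.7 kcal/mol. Computed for this reaction itself, the barrier is 45.8 kcal/mol. The range of eight in ten of the card's barriers has this one inside it. The estimate stands 3.9 kcal/mol too high, which is larger than the 2.6 kcal/mol that the card errs by on the mean. At the saddle point, for C9-C4 the card's middle eight tenths run from 1.61 Å to 1.77 Å, the card's estimate is 1.65 Å, the calculated length 1.63 Å; for C3-O7 the card's middle eight tenths run from 2.32 Å to 2.46 Å, the card's estimate is 2.42 Å, the calculated length 2.38 Å.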